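Let us begin with the groups on the reacting atoms in the step on the board, `FC(F)(F)C(F)(F)[C:9](/[CH:5]=[CH:1]/CCC[CH:4]=[CH2:3])=[CH2:8]>>FC(F)(F)C(F)(F)[C:9]1=[CH:5][C@H:1]2CCC[C@@H:4]2[CH2:3][CH2:8]1`. On the left, C9 carries the pentafluoroethyl group, whose carbon next to C9 bears two fluorines and whose outer carbon bears three. C9 also holds the methylene end C8 by a double bond, and it is joined to C5 by a single bond. C5 is double-bonded to C1, so the atoms C8, C9, C5 and C1 carry two double bonds joined by the single bond C5-C9. From C1 a tether of three methylene groups runs to C4, and C4 is double-bonded to the terminal carbon C3. Only hydrogens sit on C8 and C3 beside their carbon neighbours.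

The drawn product holds a six-membered ring fused to a five-membered ring. Reading across the arrow, C1-C4 forms and C8-C3 forms. C5-C9 rises to a double bond, while C1-C5, C9-C8 and C4-C3 each drop to a single bond. The step drawn here, read from left to right, is an intramolecular Diels-Alder reaction.

How high is the barrier of this step? From which point do we count it, and how does the number move when the saddle point stays and the method or the medium changes?

We fix our convention here: energies are given in electronic energy at ωB97M-V/def2-TZVP//B3LYP-D3(BJ)/def2-SVP in the gas phase, unless something else is named, and a barrier is counted from the reactant at its lowest located minimum. On that count, the step carries a barrier of 22.7 kcal/mol in electronic energy above the reactant at its lowest located minimum at ωB97M-V/def2-TZVP//B3LYP-D3(BJ)/def2-SVP in the gas phase.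

Now the starting point of the count. The reactant end of the path has a minimum of its own, and that gives us a second place to start. The same saddle point then shows a barrier of 22.0 kcal/mol in electronic energy above the minimum at the reactant end of the path at ωB97M-V/def2-TZVP//B3LYP-D3(BJ)/def2-SVP in the gas phase.

Next we turn to the method. Side by side, the barrier in electronic energy above the reactant at its lowest located minimum in the gas phase, always with the saddle point and the minima on both sides as optimised at B3LYP-D3(BJ)/def2-SVP, comes to 17.7 kcal/mol at B3LYP-D3(BJ)/def2-SVP, 17.3 kcal/mol at B3LYP-D3(BJ)/6-31G(d), 15.5 kcal/mol at PBE0-D3(BJ)/def2-SVP, 23.9 kcal/mol at ωB97X-D/def2-TZVP and 22.7 kcal/mol at ωB97M-V/def2-TZVP. Now we take the shifts one at a time. In electronic energy in the gas phase, the change from B3LYP-D3(BJ)/def2-SVP to B3LYP-D3(BJ)/6-31G(d)//B3LYP-D3(BJ)/def2-SVP moves the barrier, counted from the reactant at its lowest located minimum, by 0.4 kcal/mol, which counts as about the same. In the next comparison, in electronic energy in the gas phase, the change from B3LYP-D3(BJ)/def2-SVP to PBE0-D3(BJ)/def2-SVP//B3LYP-D3(BJ)/def2-SVP lowers the barrier, counted from the reactant at its lowest located minimum, by 2.1 kcal/mol. In the third comparison, in electronic energy in the gas phase, the change from B3LYP-D3(BJ)/def2-SVP to ωB97X-D/def2-TZVP//B3LYP-D3(BJ)/def2-SVP raises the barrier, counted from the reactant at its lowest located minimum, by 6.3 kcal/mol.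

Last comes the medium. For the first solvent, going from the gas phase to a conductor-like polarizable continuum model of acetonitrile at B3LYP-D3(BJ)/def2-SVP, in electronic energy, moves the barrier, counted from the reactant at its lowest located minimum, by 0.1 kcal/mol, which counts as about the same, and going from the gas phase to the SMD (solvation model based on density) continuum model of acetonitrile at B3LYP-D3(BJ)/def2-SVP, in electronic energy, moves the barrier, counted from the reactant at its lowest located minimum, by 0.4 kcal/mol, which counts as about the same. For the second solvent, going from the gas phase to a conductor-like polarizable continuum model of toluene at B3LYP-D3(BJ)/def2-SVP, in electronic energy, moves the barrier, counted from the reactant at its lowest located minimum, by 0.1 kcal/mol, which counts as about the same, and going from the gas phase to the SMD (solvation model based on density) continuum model of toluene at B3LYP-D3(BJ)/def2-SVP, in electronic energy, moves the barrier, counted from the reactant at its lowest located minimum, by 0.2 kcal/mol, which counts as about the same.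

Where does the step lead? The step shows a reaction energy of -36.7 kcal/mol in electronic energy between the minima at the two ends of the path at B3LYP-D3(BJ)/def2-SVP in the gas phase. The calculation gives a reaction energy of -40.2 kcal/mol in electronic energy between the minima at the two ends of the path at ωB97M-V/def2-TZVP//B3LYP-D3(BJ)/def2-SVP in the gas phase.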